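The central ring of `N#Cc1ccc([C:10]2=[CH:6][CH2:4][CH:5]=[CH:3][CH2:9]2)cc1` has six carbon atoms. C10 bears a phenyl ring with a cyano group para to the ring junction, and C6 and C9 stand next to C10. C9 holds H9 and C4 holds H4, and these two carbons are para to one another. The double bonds of the ring join C10 to C6 and C5 to C3.

The step as drawn is `N#Cc1ccc([C:10]2=[CH:6][CH2:4][CH:5]=[CH:3][CH2:9]2)cc1>>N#Cc1ccc(-[c:10]2[cH:6][cH:4][cH:5][cH:3][cH:9]2)cc1.[H][H]`. The step drawn here, read from left to right, is a loss of dihydrogen from a cyclohexa-1,4-diene to an arene. The H4-H9 bond forms, and the bonds C4-H4 and C9-H9 break.

How high should the climb be? The forecaster pictured C4-H4 and C9-H9 stretching with H4 and H9 approaching each other across the ring. It reasoned that two carbon-hydrogen bonds would have to stretch before the new hydrogen-hydrogen bond and the stabilisation of the new ring were realised, but it mistakenly called the breaking bonds strong and the new bond weak, when the bond in dihydrogen is stronger than either of these doubly allylic carbon-hydrogen bonds. It thought that the aryl group at C10 would lend only slight conjugative help, and it judged that the remote cyano group would change the barrier only slightly.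

And the overall balance? The forecaster argued that the step should lie close to thermoneutral on a purely electronic scale. It expected the extra conjugation in the product to tip the balance slightly downhill.

What does the calculation say about the climb? What follows is electronic energy at ωB97M-V/def2-TZVP on geometries from B3LYP-D3(BJ)/def2-SVP in the gas phase wherever nothing else is named, with each barrier counted from the reactant at its lowest located minimum. The calculation finds a barrier in electronic energy above the reactant at its lowest located minimum at ωB97M-V/def2-TZVP//B3LYP-D3(BJ)/def2-SVP in the gas phase that comes to 49.4 kcal/mol. The blind forecast of 44.0 kcal/mol for the barrier in electronic energy above the reactant at its lowest located minimum at ωB97M-V/def2-TZVP//B3LYP-D3(BJ)/def2-SVP in the gas phase was 5.4 kcal/mol too low.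

What do the vibrations do to that climb? The first correction brings a barrier in electronic energy with zero-point energy above the reactant at its lowest located minimum at ωB97M-V/def2-TZVP//B3LYP-D3(BJ)/def2-SVP in the gas phase that comes to 44.9 kcal/mol. The next rung of the ladder holds a barrier in enthalpy above the reactant at its lowest located minimum at ωB97M-V/def2-TZVP//B3LYP-D3(BJ)/def2-SVP in the gas phase that comes to 44.3 kcal/mol. One rung on stands a barrier in free energy (harmonic, 1 atm) above the reactant at its lowest located minimum at ωB97M-V/def2-TZVP//B3LYP-D3(BJ)/def2-SVP in the gas phase that comes to 45.5 kcal/mol.

The treatment of low modes after Grimme gives each vibration an entropy between that of a harmonic oscillator and that of a free rotor, closer to the rotor the softer the vibration, and it leaves zero-point energy and enthalpy harmonic. With that treatment the saddle point stands at a barrier in free energy (low modes after Grimme, 1 atm) above the reactant at its lowest located minimum at ωB97M-V/def2-TZVP//B3LYP-D3(BJ)/def2-SVP in the gas phase that comes to 45.4 kcal/mol. The other standard state brings a barrier in free energy (harmonic, 1 M) above the reactant at its lowest located minimum at ωB97M-V/def2-TZVP//B3LYP-D3(BJ)/def2-SVP in the gas phase that comes to 45.5 kcal/mol and a barrier in free energy (low modes after Grimme, 1 M) above the reactant at its lowest located minimum at ωB97M-V/def2-TZVP//B3LYP-D3(BJ)/def2-SVP in the gas phase that comes to 45.4 kcal/mol.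

Where does the step lead? The path ends at a -0.4 kcal/mol reaction energy in electronic energy between the minima at the two ends of the path at ωB97M-V/def2-TZVP//B3LYP-D3(BJ)/def2-SVP in the gas phase. A second figure for the same span is a -2.6 kcal/mol reaction energy in electronic energy between the minima at the two ends of the path at B3LYP-D3(BJ)/def2-SVP in the gas phase. The final figure is a 0.8 kcal/mol reaction energy in electronic energy between the separate, relaxed molecules of the two sides at ωB97M-V/def2-TZVP//B3LYP-D3(BJ)/def2-SVP in the gas phase. The blind forecast of -3.0 kcal/mol for the reaction energy in electronic energy between the separate, relaxed molecules of the two sides at ωB97M-V/def2-TZVP//B3LYP-D3(BJ)/def2-SVP in the gas phase was 3.8 kcal/mol too low.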